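The groups around the reacting atoms can be read from the drawing of the reaction: `COC(=O)O[C:6]1=[CH:5][C@@H:7](OC)[C:1]1=O>>COC(=O)O[C:6](/[CH:5]=[CH:7]\OC)=[C:1]=O`. The left-hand structure is a cyclobutenone, a four-membered carbon ring that holds a ketone and one double bond. C1 is the ketone carbon. Its two ring neighbours differ: C6 is an alkene carbon, and C7 is a saturated carbon. C6 bears a methyl carbonate group, attached through an oxygen atom, and shares the ring double bond with C5, which holds one hydrogen. C7 carries one hydrogen and a methoxy group and is the sole stereocentre of the structure. Both oxygen substituents therefore stand on the ring neighbours of C5. The right-hand structure has the same atoms and no ring. C1 now stands at the end of a ketene unit, doubly bonded to its oxygen and to C6. C6 still holds the carbonate oxygen and is linked to C5. C5 and C7 form an alkene, drawn with the methoxy group on C7 cis to C6. The stereocentre is gone, and neither structure carries a formal charge. Setting the two drawings side by side gives the bond changes, and all four ring bonds are involved. C1-C7 breaks. C1-C6 rises to a double bond. C5-C7 rises to a double bond, and C6-C5 drops to a single bond. The step is thus an isomerisation, the opening of a cyclobutenone to a vinylketene. Each number in a solvent rests on single points at the gas-phase geometries, in electronic energy at B3LYP-D3(BJ)/def2-SVP, and is set against the gas phase; the barrier is counted from the minimum at the reactant end of the path; up to 0.5 kcal/mol counts as about the same. For this ring opening, the calculation finds a barrier of 33.2 kcal/mol in the gas phase. The conductor-like model raises the barrier by 1.6 kcal/mol in acetonitrile and raises it by 0.9 kcal/mol in toluene. SMD raises the barrier by 2.0 kcal/mol in acetonitrile and raises it by 1.4 kcal/mol in toluene. Which of the two continuum models is used, the conductor-like one or SMD, moves the barrier by no more than 0.5 kcal/mol for either solvent. The methoxy group stays on C7 and the carbonate oxygen stays on C6 in both drawn structures. By charge is meant the IAO charge. The labelled atoms are the ring carbons C1, C5, C6 and C7 as drawn, where C1-C7 breaks, C1-C6 and C5-C7 rise to double bonds, and C6-C5 drops to a single bond. The labelled atoms bear about as much charge, whatever its sign, at the transition state as at the reactant end of the path. Of every 100 steps computed alike whose labelled atoms bear about as much charge, signs aside, at the transition state, acetonitrile in the conductor-like model lowers the barrier in 48, leaves it about the same in 35 and raises it in 17: this step is one of the 17 with the higher barrier; in SMD acetonitrile raises this step's barrier.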